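Study notes, with the step as drawn: `O=c1o[cH:9][c:1](C(F)(F)F)[cH:7][cH:4]1.C1CC1[C:6]#[CH:3]>>O=C1O[C@@H:9]2[C:1](C(F)(F)F)=[CH:7][C@H:4]1[C:6](C1CC1)=[CH:3]2`.

First thought on seeing the structures: the forecaster reasoned that the ring would react through its carbons C9, C1, C7 and C4. As drawn, from left to right, this step is a Diels-Alder reaction of a 2-pyrone with an alkyne. Partner A is `O=c1[cH:4][cH:7][c:1](C(F)(F)F)[cH:9]o1`, which bears C1, C4, C7 and C9, and partner B is `[CH:3]#[C:6]C1CC1`, which bears C3 and C6.

Reading the drawing before anything else. Partner A is a six-membered ring with one oxygen in it and a carbonyl group beside that oxygen. C9 is the ring carbon bonded to the ring oxygen, C4 is bonded to the carbonyl carbon, and C1 carries the trifluoromethyl group. In partner B, C6 carries the cyclopropyl group and C3 is the terminal alkyne carbon with its hydrogen. Two bonds form, C4-C6 and C9-C3. The product drawing has C7-C1 as a double bond and C6-C3 as a double bond, and the lactone unit stays as a bridge between C9 and C4.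

Now the forecast, kept apart from the numbers. The forecaster reasoned that the ring oxygen, the carbonyl and the trifluoromethyl group left partner A electron-poor. It thought the cyclopropyl group would activate partner B only weakly. The forecaster concluded that the pair would be polarized in neither direction. The barrier should be pushed up by the stabilization that the ring would give up and by the bridged bicycle that would have to form. The forecaster reasoned that C9 would be the electrophilic end of the diene. It assumed, probably mistakenly, that the cyclopropyl group would make C6 the more nucleophilic alkyne carbon (with such a donor, that is usually the terminal carbon, C3). C9-C3 should then be somewhat the shorter bond at the saddle point, with both forming bonds expected close to one common length. The forecaster thought the diene would have to distort considerably, and it judged the transition state to be central.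

On to the calculation, geometry first. The optimised transition state has C9-C3 at 1.97 Å at the transition state; the forecast of 2.18 Å for C9-C3 was 0.21 Å too long. The other forming bond comes out as C4-C6 at 2.65 Å, and the forecast of 2.28 Å for C4-C6 was 0.37 Å too short. For scale, compare C9-C3 at 1.52 Å at the product end of the path and C4-C6 at 1.54 Å.

How far has each bond come? By bond order is meant the Wiberg bond order in the IAO basis, by charge the IAO charge, at B3LYP-D3(BJ)/def2-SVP. The forming pair shows C9-C3 with a bond order of 0.47 at the transition state and C4-C6 with a bond order of 0.19. Inside the ring the saddle point has C7-C1 with a bond order of 1.39, C4-C7 with a bond order of 1.47 and C1-C9 with a bond order of 1.26. The alkyne unit has C6-C3 with a bond order of 2.38. In terms of progress, C9-C3 has covered 47% of the way to its product bond order, and C4-C6 has covered 19% of the way to its product bond order. On average the two forming bonds stand at 33% of their change in bond order. The blind forecast that the transition state would be central does not hold: the saddle point is early.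

Next the orbitals of the separate partners, starting from the HOMO of partner B at -6.8 eV at B3LYP-D3(BJ)/def2-SVP and the LUMO of partner A at -2.4 eV at B3LYP-D3(BJ)/def2-SVP. The gap from the HOMO of partner B to the LUMO of partner A at B3LYP-D3(BJ)/def2-SVP, 4.5 eV, is smaller than the gap from the HOMO of partner A to the LUMO of partner B at B3LYP-D3(BJ)/def2-SVP, 8.2 eV. Between the partners at the saddle point, partner B has given up 0.14 e of charge at the transition state.

Then the energies. The level is ωB97M-V/def2-TZVP//B3LYP-D3(BJ)/def2-SVP in the gas phase and the energies are given in electronic energy, unless something else is named; a barrier is counted from the complex of the two partners. Over the whole step the calculation has a reaction energy in electronic energy between the minima at the two ends of the path at ωB97M-V/def2-TZVP//B3LYP-D3(BJ)/def2-SVP in the gas phase that comes to -35.0 kcal/mol. Distortion is the place to start on the climb: the electronic distortion energy of partner B at B3LYP-D3(BJ)/def2-SVP in the gas phase, 11.4 kcal/mol, is smaller than that of partner A, 22.2 kcal/mol. As for the energy split, the 22.2 kcal/mol of electronic energy to distort partner A, the 11.4 kcal/mol of electronic energy to distort partner B and the electronic interaction energy of -17.8 kcal/mol between them add up to the barrier of 15.8 kcal/mol in electronic energy above the separated molecules at B3LYP-D3(BJ)/def2-SVP in the gas phase. Last comes a barrier in electronic energy above the complex of the two partners at ωB97M-V/def2-TZVP//B3LYP-D3(BJ)/def2-SVP in the gas phase that comes to 27.5 kcal/mol. The blind forecast of 28.0 kcal/mol for the barrier in electronic energy above the complex of the two partners at ωB97M-V/def2-TZVP//B3LYP-D3(BJ)/def2-SVP in the gas phase was 0.5 kcal/mol too high, which counts as a hit.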